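`CC(=O)N(C)[C:4]1=[CH:7][C@@H:2]([SiH3:8])[CH:9]=[CH:6]1`

A silyl group sits on C2, which also carries one hydrogen. The ring holds five carbon atoms. The neighbours of C2 are C7 and C9, each with one hydrogen, and each is drawn in a ring double bond, C7 with C4 and C9 with C6. On C4 sits a nitrogen that bears a methyl group and an acetyl group. The reaction as drawn is `CC(=O)N(C)[C:4]1=[CH:7][C@@H:2]([SiH3:8])[CH:9]=[CH:6]1>>CC(=O)N(C)[C:4]1=[CH:6][C@H:9]([SiH3:8])[CH:2]=[CH:7]1`.

What has to change? As drawn, from left to right, this step is a [1,5]-sigmatropic shift of a silyl group around a cyclopentadiene ring. Si8-C2 breaks and Si8-C9 forms. C2-C7 and C6-C4 each rise to a double bond, while C9-C6 and C4-C7 each drop to a single bond.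

What should one look for before any energy is known? The forecaster reasoned that a long and weak carbon-silicon bond would make the silyl group a good migrant. It thought that silicon would tolerate a bridging arrangement between C2 and C9. It assumed that a plain silyl group would bring nothing that adds to the barrier. The forecaster judged that the amide nitrogen on C4 would have a small effect, since C4 would not bear the largest share of charge. The forecaster reasoned that reactant and product would differ only in the sense of the stereocentre. It concluded that the two minima would be mirror images with equal energy.

How high is the climb? The level is ωB97M-V/def2-TZVP//B3LYP-D3(BJ)/def2-SVP in the gas phase and the energies are given in electronic energy, unless something else is named; a barrier is counted from the reactant at its lowest located minimum. The calculation finds a barrier in electronic energy above the reactant at its lowest located minimum at ωB97M-V/def2-TZVP//B3LYP-D3(BJ)/def2-SVP in the gas phase that comes to 12.9 kcal/mol. The blind forecast of 14.0 kcal/mol for the barrier in electronic energy above the reactant at its lowest located minimum at ωB97M-V/def2-TZVP//B3LYP-D3(BJ)/def2-SVP in the gas phase was 1.1 kcal/mol too high, which counts as a hit.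

Where else can the count begin? The reactant end of the path is a starting point of its own, and from there the step has a barrier in electronic energy above the minimum at the reactant end of the path at ωB97M-V/def2-TZVP//B3LYP-D3(BJ)/def2-SVP in the gas phase that comes to 12.9 kcal/mol.

What do other levels make of the same saddle point? The barrier in electronic energy above the reactant at its lowest located minimum in the gas phase, always with the saddle point and the minima on both sides as optimised at B3LYP-D3(BJ)/def2-SVP, comes to 14.7 kcal/mol at B3LYP-D3(BJ)/def2-SVP, 12.5 kcal/mol at M06-2X/6-31G(d), 12.2 kcal/mol at M06-2X/def2-TZVP and 12.9 kcal/mol at ωB97M-V/def2-TZVP. Two of these entries also stand as shifts. Set against B3LYP-D3(BJ)/def2-SVP, M06-2X/6-31G(d)//B3LYP-D3(BJ)/def2-SVP lowers the barrier, counted from the reactant at its lowest located minimum, by 2.2 kcal/mol, both in electronic energy in the gas phase. Likewise, set against B3LYP-D3(BJ)/def2-SVP, M06-2X/def2-TZVP//B3LYP-D3(BJ)/def2-SVP lowers the barrier, counted from the reactant at its lowest located minimum, by 2.5 kcal/mol, both in electronic energy in the gas phase.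

Where does the step lead? The two sides come to a reaction energy of 0.0 kcal/mol in electronic energy between the separate, relaxed molecules of the two sides at ωB97M-V/def2-TZVP//B3LYP-D3(BJ)/def2-SVP in the gas phase. The path itself has a reaction energy of 0.0 kcal/mol in electronic energy between the minima at the two ends of the path at ωB97M-V/def2-TZVP//B3LYP-D3(BJ)/def2-SVP in the gas phase. A further entry is a reaction energy of 0.0 kcal/mol in electronic energy between the minima at the two ends of the path at B3LYP-D3(BJ)/def2-SVP in the gas phase. On the balance between the two sides, the blind forecast of 0.0 kcal/mol for the reaction energy in electronic energy between the separate, relaxed molecules of the two sides at ωB97M-V/def2-TZVP//B3LYP-D3(BJ)/def2-SVP in the gas phase was exactly right, which counts as a hit.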